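`CO/[CH:2]=[CH:4]/[CH:8]=[CH2:5].N#C[C:6]#[CH:3]`

The question: which bonds change in the step below, and what does the calculation give for its barrier?

A methoxy group sits on C2 and a cyano group sits on C6 in the reaction as drawn, `CO/[CH:2]=[CH:4]/[CH:8]=[CH2:5].N#C[C:6]#[CH:3]>>CO[C@H:2]1[CH:4]=[CH:8][CH2:5][CH:3]=[C:6]1C#N`.

The step drawn here, read from left to right, is a Diels-Alder reaction with an alkyne as the dienophile.

The diene, `CO/[CH:2]=[CH:4]/[CH:8]=[CH2:5]`, is an open chain of four carbons, C2, C4, C8 and C5, with double bonds C2-C4 and C8-C5 joined by the single bond C4-C8. C2 carries the methoxy oxygen and one hydrogen, C4 and C8 carry one hydrogen each, and C5 is a methylene end. The alkyne, `N#C[C:6]#[CH:3]`, has a triple bond between C3 and C6. C3 is its terminal carbon and bears one hydrogen; C6 bears the cyano group and no hydrogen.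

The two ends of the diene meet the two alkyne carbons in a definite pairing: the methylene end C5 meets the hydrogen-bearing C3, and the methoxy-bearing C2 meets the cyano-bearing C6. Two bonds form, C5-C3 and C2-C6. C4-C2 drops to a single bond, C5-C8 drops to a single bond, and C8-C4 rises to a double bond. C3-C6, a triple bond in the alkyne, drops to a double bond. At the saddle point the reacting atoms form a ring of six atoms.

New in the product, `CO[C@H:2]1[CH:4]=[CH:8][CH2:5][CH:3]=[C:6]1C#N`, is a six-membered carbon ring. C2 is now a saturated ring carbon and a stereocentre as drawn, bearing the methoxy group and one hydrogen, and C5 is a ring methylene. The cyano group stands on the ring double bond at C6, next to C2.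

Both barriers are electronic energies in the gas phase, counted from the separated molecules, on geometries from B3LYP-D3(BJ)/def2-SVP.

15.9 kcal/mol at M06-2X/def2-TZVP, 17.0 kcal/mol at ωB97M-V/def2-TZVP: this step's barrier moves by +1.1 kcal/mol between the two.

In its class, 78 steps computed alike, the same change comes to +0.1 kcal/mol in the median and to between -0.5 kcal/mol and +0.7 kcal/mol in eight of ten: this step lies over the upper end of that span.

The class's median move, +0.1 kcal/mol, is small: what counts on a next step of this class computed alike is the allowance: the barrier at M06-2X/def2-TZVP with the median added came within 0.6 kcal/mol of the barrier at ωB97M-V/def2-TZVP in eight of ten or more of these steps.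

This step's own sum, 16.0 kcal/mol, misses its barrier at ωB97M-V/def2-TZVP by 1.0 kcal/mol: more than the allowance; taken as it is, the barrier at M06-2X/def2-TZVP misses that at ωB97M-V/def2-TZVP by 1.1 kcal/mol; this step is itself among the 78 steps counted.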